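Start with the diene, because that is where the members differ. In `C[C:3]1=[CH:4][CH:8]=[CH:6]C1` a methyl group sits directly on C3, one end of the diene. The other end, C6, carries a hydrogen and no group, and both ends are bonded to the ring methylene carbon. The partner is the same aldehyde every time, `[O:2]=[CH:9]CC(F)F`. Its carbonyl carbon C9 bears a two-carbon chain that ends in a carbon with two fluorines.

The whole change, drawn for the methyl member, is `C[C:3]1=[CH:4][CH:8]=[CH:6]C1.FC(F)C[CH:9]=[O:2]>>C[C@:3]12C[C@H:6]([CH:8]=[CH:4]1)[C@@H:9](CC(F)F)[O:2]2`. Two bonds form, C6-C9 and C3-O2, and the reacting atoms make a ring of six atoms at the transition state. As drawn, C8-C4 rises to a double bond, C6-C8 and C4-C3 drop to single bonds, and C9-O2 drops to a single bond.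

Only the group on C3 changes, and it stands right on a reacting atom. Beside the methyl diene come the methoxy diene `CO[C:3]1=[CH:4][CH:8]=[CH:6]C1`, the methoxycarbonyl diene `COC(=O)[C:3]1=[CH:4][CH:8]=[CH:6]C1` and the ethyl diene `CC[C:3]1=[CH:4][CH:8]=[CH:6]C1`. The methyl and ethyl groups reach C3 through a saturated carbon. The methoxy group reaches it through oxygen, and the methoxycarbonyl group through a carbonyl carbon.

The forecaster reasoned that the aldehyde was electron-poor and that the barrier should fall as the diene grew richer in electrons. A donor on C3 should push electron density through the diene onto C6, the carbon expected to attack C9. The forecaster judged the methoxy group the strongest donor of the four and expected it to give the lowest barrier. The methoxycarbonyl group should draw density out of the diene, and the forecaster expected it to sit highest. The forecaster judged ethyl slightly more donating than methyl and expected the ethyl member to come in just below the methyl member.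

Unless something else is named, barriers are counted from the separated molecules and given in electronic energy, in the gas phase, at ωB97M-V/def2-TZVP//B3LYP-D3(BJ)/def2-SVP. Each member's transition state is the exo one; the endo paths are not compared here. On the height of the four barriers, the blind forecast that the barriers would rise in the order the methoxy member, the ethyl member, the methyl member and the methoxycarbonyl member holds as far as the calculation tells them apart: in rising order of the barrier in electronic energy above the separated molecules at ωB97M-V/def2-TZVP//B3LYP-D3(BJ)/def2-SVP in the gas phase: the methoxy member, 14.2 kcal/mol; the methyl member, 16.0 kcal/mol, and the ethyl member, 16.2 kcal/mol, about the same; the methoxycarbonyl member, 22.0 kcal/mol. Across the four dienes the calculation spans a range of 7.8 kcal/mol between the lowest and the highest value of the barrier in electronic energy above the separated molecules at ωB97M-V/def2-TZVP//B3LYP-D3(BJ)/def2-SVP in the gas phase in the series.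

What else changes from member to member? Start with the energy of the overall reaction. In rising order of the reaction energy in electronic energy between the separate, relaxed molecules of the two sides at ωB97M-V/def2-TZVP//B3LYP-D3(BJ)/def2-SVP in the gas phase: the ethyl member, -16.6 kcal/mol, and the methyl member, -16.4 kcal/mol, and the methoxy member, -15.7 kcal/mol, about the same; the methoxycarbonyl member, -9.3 kcal/mol.

Now the transition state itself. By bond order is meant the Wiberg bond order in the IAO basis, at B3LYP-D3(BJ)/def2-SVP. The transition state is central in all four members. How far has each new bond come there? Take the bond to oxygen. In rising order of the share of its change in bond order that C3-O2 has made at the transition state: the methoxy member, 23%; the ethyl member, 30%, and the methyl member, 30%, and the methoxycarbonyl member, 33%, about the same.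

Then the carbon-carbon bond. With a saturated carbon on C3, C6-C9 has covered 54% of the way to its product bond order at the transition state of the methyl member, and C6-C9 has covered 53% of the way to its product bond order at the transition state of the ethyl member. For the two groups that reach C3 through oxygen or a carbonyl carbon, C6-C9 has covered 57% of the way to its product bond order at the transition state of the methoxy member, and C6-C9 has covered 57% of the way to its product bond order at the transition state of the methoxycarbonyl member. Seen over both new bonds, the two forming bonds have made 40% of their change in bond order on average at the transition state of the methoxy member, and the two forming bonds have made 45% of their change in bond order on average at the transition state of the methoxycarbonyl member.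

One more quantity remains: how evenly the two new bonds change. In rising order of the synchronicity at the transition state: the methoxy member, 0.57; the methyl member, 0.71, and the ethyl member, 0.73, and the methoxycarbonyl member, 0.74, about the same.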